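Bonds first: reading `C[C:1]#[CH:9].C1CC1[S:7][OH:4]>>C/[CH:1]=[CH:9]/[S@:7](C1CC1)=[O:4]`, C1-H4 and C9-S7 have to form and O4-H4 has to break. The step drawn here, read from left to right, is a syn addition of a sulfenic acid to an alkyne over five centres, giving the vinyl sulfoxide. Partner A is `[CH:9]#[C:1]C`, which bears C1 and C9, and partner B is `[OH:4][S:7]C1CC1`, which bears H4, O4 and S7.

C1 carries the methyl group, and C9 is the alkyne end with its own hydrogen. S7 carries the cyclopropyl ring and O4, and the ring is drawn intact on both sides. C1-C9 is a triple bond on the left and a double bond on the right, and the sulfur ends up doubly bonded to the oxygen. The hydrogen has to travel from O4 to C1, and S7 has to reach C9. How long are the three bonds at the saddle point, how far has each come, and does the path stop at an intermediate on the way?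

The optimised structure at the saddle point has 1.46 Å for C1-H4 and 2.37 Å for C9-S7 and 1.16 Å for O4-H4 at the transition state. The ends of the path give the scale, with C1-H4 measuring 1.10 Å at the product end of the path, C9-S7 measuring 1.81 Å and O4-H4 measuring 0.98 Å at the reactant end of the path. To put the progress in numbers, note that the bond orders are of Wiberg's kind, in the IAO basis and the charges are IAO charges, at B3LYP-D3(BJ)/def2-SVP. C1-H4 stands at 36% of its change in bond order at the transition state, and O4-H4 stands at 37% of its change in bond order. O4-H4 and C1-H4 are about equally far along at the transition state, and along the path O4-H4 and C1-H4 change together. For the carbon-sulfur bond, C9-S7 stands at 44% of its change in bond order at the transition state. The three forming and breaking bonds have made 39% of their change in bond order on average, and the saddle point is early. On the question of an intermediate, the path runs in one stage.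

Which partner gives electrons on the way to this point? Partner B has given up 0.16 e of charge at the transition state, and partner A has taken up 0.16 e of charge at the transition state.

How high is the climb? For the energies, here the level is ωB97M-V/def2-TZVP//B3LYP-D3(BJ)/def2-SVP in the gas phase, energies are told in electronic energy and a barrier is measured from the separated molecules, save where something else is named. The calculation gives a 19.0 kcal/mol barrier at ωB97M-V/def2-TZVP//B3LYP-D3(BJ)/def2-SVP in the gas phase, in electronic energy, above the separated molecules. What does it cost to bend each partner into shape, and what comes back from their contact? For that split, the 18.3 kcal/mol of electronic energy to distort partner A, the 19.9 kcal/mol of electronic energy to distort partner B and the electronic interaction energy of -26.4 kcal/mol between them add up to the barrier of 11.8 kcal/mol in electronic energy above the separated molecules at B3LYP-D3(BJ)/def2-SVP in the gas phase. Where does the step end? It closes with a -29.3 kcal/mol reaction energy at ωB97M-V/def2-TZVP//B3LYP-D3(BJ)/def2-SVP in the gas phase, in electronic energy, between the separate, relaxed molecules of the two sides.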